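Two bonds are made or broken in `c1cncc([CH2:3][C:9][Cl:5])c1>>c1cncc(/[CH:3]=[CH:9]\[Cl:5])c1`: H3-C9 forms and H3-C3 breaks. As drawn, from left to right, this step is a 1,2-shift of hydrogen in a singlet carbene. The reactant `[Cl:5][C:9][CH2:3]c1cccnc1` is a pyridine with a two-carbon side chain on a ring carbon, which is separated from the ring nitrogen by one further carbon. C3 is the methylene carbon of that chain; it is joined to the ring and holds H3 and a second hydrogen. C9, the end of the chain, is the carbene carbon: it has only two bonds, to C3 and to the chlorine Cl5, and carries no hydrogen. The product `[Cl:5]/[CH:9]=[CH:3]\c1cccnc1` is a chloroalkene on the same pyridine ring. In it the former H3 stands on C9, and C3 keeps one hydrogen. C3-C9 rises to a double bond. As drawn, the chlorine on C9 and the pyridine ring on C3 stand cis across that double bond. In this class one molecule becomes another; the level is B3LYP-D3(BJ)/def2-SVP in the gas phase, for geometries and harmonic frequencies too; both reaction energies are taken between the reactant and the product, each at its lowest located minimum, the reactant side's energy being taken off the product side's; free energies are for ideal gases at 298.15 K, each species at 1 atm. This step's reaction energy is -64.8 kcal/mol in electronic energy and -62.0 kcal/mol in free energy: a correction of +2.8 kcal/mol. +1.2 kcal/mol is the entropy term by itself: with the count of molecules unchanged, translation carries over and rotation nearly so; the remaining +1.6 kcal/mol of the correction comes from zero-point energy and thermal enthalpy. Class aside, over 14,077 computed steps in which one molecule becomes another, none larger than 26 non-hydrogen atoms, the median of the corrections is 0.0 kcal/mol and four in five fall between -1.7 kcal/mol and +2.8 kcal/mol; without a class to go by, the estimate is the electronic reaction energy itself, give or take 2.8 kcal/mol. Counting this class alone, 117 steps give a median correction of +1.7 kcal/mol, four in five between +0.3 kcal/mol and +2.8 kcal/mol; this step's own correction lies at the upper end of that range. For a further step of the class: add 1.7 kcal/mol to its electronic reaction energy to obtain the one in free energy; margin 1.4 kcal/mol (how far that range reaches from its median); such a margin covers the correction alone and says nothing of how accurate either reaction energy is. This step by the coarser rule: -64.8 kcal/mol unchanged, against -62.0 kcal/mol from the calculation, a gap of 2.8 kcal/mol, inside that rule's margin of 2.8 kcal/mol. With the class's median instead, -64.8 kcal/mol plus 1.7 kcal/mol makes -63.1 kcal/mol, 1.1 kcal/mol away from the computed -62.0 kcal/mol, inside the class's margin of 1.4 kcal/mol; here the class's rule comes nearer.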